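Notes to self, one step only: `Cl[C:9]([CH:1]=[CH2:6])=[CH2:3].Clc1ccccc1[CH:7]=[O:2]>>Clc1ccccc1[C@H:7]1[CH2:6][CH:1]=[C:9](Cl)[CH2:3][O:2]1`. The forecaster's first thought on seeing the structures was that the chlorinated butadiene would act as the four-carbon diene and that the aldehyde carbonyl would act as the two-atom partner. The step drawn here, read from left to right, is a hetero-Diels-Alder reaction of a diene with a heterodienophile. Partner A is `[CH2:6]=[CH:1][C:9](=[CH2:3])Cl`, which bears C1, C3, C6 and C9, and partner B is `[O:2]=[CH:7]c1ccccc1Cl`, which bears O2 and C7.

Read the drawing before anything else. On the left, partner A carries its chlorine on C9. C9 is double-bonded to the methylene end C3 and singly bonded to C1, and C1 is double-bonded to the methylene end C6. Partner B has C7 double-bonded to O2, and C7 is also bonded to an aryl ring with a chlorine on the neighbouring ring carbon. On the right, C6-C7 and C3-O2 are new bonds, and a six-membered ring closes through C7, C6, C1, C9, C3 and O2. C1-C9 rises to a double bond. C6-C1 and C9-C3 drop to single bonds, and C7-O2 drops to a single bond. The chlorine stays on C9 and the aryl ring stays on C7. The route under study is the endo one.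

From the structures alone, the forecaster reasoned that the aldehyde would carry no strong activation beyond its ortho chlorine. It also reasoned that the chlorine on the diene would perturb it only mildly. The forecaster concluded that the electronic match would be modest and that the barrier should stand well above that of an activated case. The forecaster reasoned that C7 would be the electrophilic carbon and that C6 would be the more nucleophilic end of the diene, though the latter is probably mistaken, as the chlorine on C9, a weak π donor, favours C3. On the forecaster's premise, C6-C7 should then be the more developed of the two new bonds. The forecaster thought that C3-O2 would form later and would stay considerably longer at the saddle point. The forecaster argued that the oxygen lone pairs would be less committed. The forecaster concluded that the transition state would be central because one bond would be advanced and the other would not. It reasoned that the height of the barrier against a moderate reaction energy would point the same way.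

Now the calculation, geometry before energy. For a yardstick, the path ends with a C6-C7 distance of 1.54 Å at the product end of the path and a C3-O2 distance of 1.41 Å. The optimised saddle point has a C6-C7 distance of 2.09 Å at the transition state. The forecast of 2.10 Å for C6-C7 came out 0.01 Å too long, which counts as a hit. On the carbon-oxygen side, the same structure has a C3-O2 distance of 1.94 Å. The forecast of 2.35 Å for C3-O2 came out 0.41 Å too long.

Lengths are one measure and bond orders another. Charges are IAO charges and bond orders are Wiberg bond orders in the IAO basis, at B3LYP-D3(BJ)/def2-SVP. The bond order of C6-C7 at the transition state, 0.44, and that of C3-O2, 0.42, are about the same. Within partner A the computed values are a bond order of 1.41 for C1-C9 at the transition state, a bond order of 1.41 for C6-C1 and a bond order of 1.40 for C9-C3. The carbonyl of partner B shows a bond order of 1.40 for C7-O2. As a share of the whole change, C6-C7 has covered 45% of the way to its product bond order, and C3-O2 has covered 43% of the way to its product bond order. On average the two forming bonds stand at 44% of their change in bond order. The calculation also returns a synchronicity of 0.99 at the transition state. Along the path C6-C7 and C3-O2 change together, and the path runs in one stage. Turning to the position of the saddle point on the path, the blind forecast that the transition state would be central holds: this is a central transition state.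

Next question: which way does charge move between the partners? Partner A brings the HOMO of partner A at -6.7 eV at B3LYP-D3(BJ)/def2-SVP and the LUMO of partner A at -1.3 eV at B3LYP-D3(BJ)/def2-SVP. Partner B brings the HOMO of partner B at -7.2 eV at B3LYP-D3(BJ)/def2-SVP and the LUMO of partner B at -2.2 eV at B3LYP-D3(BJ)/def2-SVP. The gap from the HOMO of partner B to the LUMO of partner A at B3LYP-D3(BJ)/def2-SVP, 5.9 eV, is larger than the gap from the HOMO of partner A to the LUMO of partner B at B3LYP-D3(BJ)/def2-SVP, 4.6 eV. At the saddle point, partner A has given up 0.19 e of charge at the transition state, and partner B has taken up 0.19 e of charge at the transition state.

That leaves the energies, and here the conventions matter. Energies are given in electronic energy at ωB97M-V/def2-TZVP//B3LYP-D3(BJ)/def2-SVP in the gas phase and a barrier is counted from the separated molecules, unless something else is named. What does it cost to bring the partners into their shapes at the saddle point? The electronic distortion energy of partner A at B3LYP-D3(BJ)/def2-SVP in the gas phase, 28.0 kcal/mol, is larger than that of partner B, 12.1 kcal/mol. Against those costs stands the attraction between the distorted partners. The 28.0 kcal/mol of electronic energy to distort partner A, the 12.1 kcal/mol of electronic energy to distort partner B and the electronic interaction energy of -21.2 kcal/mol between them add up to the barrier of 18.9 kcal/mol in electronic energy above the separated molecules at B3LYP-D3(BJ)/def2-SVP in the gas phase.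

A check on the medium comes next. Going from the gas phase to a conductor-like polarizable continuum model of acetonitrile at B3LYP-D3(BJ)/def2-SVP, in electronic energy, raises the barrier, counted from the separated molecules, by 1.2 kcal/mol. Going from the gas phase to the SMD (solvation model based on density) continuum model of toluene at B3LYP-D3(BJ)/def2-SVP, in electronic energy, moves the barrier, counted from the separated molecules, by 0.6 kcal/mol: the two values count as about the same. The step as a whole has a reaction energy of -27.2 kcal/mol in electronic energy between the separate, relaxed molecules of the two sides at ωB97M-V/def2-TZVP//B3LYP-D3(BJ)/def2-SVP in the gas phase. Last comes the climb itself, method by method. With the saddle point and the minima on both sides kept as optimised at B3LYP-D3(BJ)/def2-SVP, the barrier in electronic energy above the separated molecules in the gas phase comes to 18.9 kcal/mol at B3LYP-D3(BJ)/def2-SVP, 28.5 kcal/mol at B3LYP/6-31G(d), 18.2 kcal/mol at B3LYP-D3(BJ)/6-31G(d), 19.6 kcal/mol at PBE0-D3(BJ)/def2-TZVP and 24.5 kcal/mol at ωB97M-V/def2-TZVP. The blind forecast of 28.0 kcal/mol for the barrier in electronic energy above the separated molecules at ωB97M-V/def2-TZVP//B3LYP-D3(BJ)/def2-SVP in the gas phase came out 3.5 kcal/mol too high.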